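`C[Si:1](C)(C)[C@H:4]1[CH:3]=[CH:5][CH:9]=[C:2]1c1ccco1>>C[Si:1](C)(C)[C@@H:3]1[CH:4]=[C:2](c2ccco2)[CH:9]=[CH:5]1`

`C[Si:1](C)(C)[C@@H:4]1[CH:3]=[CH:5][CH:9]=[C:2]1C1CC1>>C[Si:1](C)(C)[C@H:3]1[CH:4]=[C:2](C2CC2)[CH:9]=[CH:5]1`

The two reactions drawn here belong to one class: read from left to right, each is a [1,5]-sigmatropic shift of a silyl group around a cyclopentadiene ring.

Both the 2-furyl member and the cyclopropyl member share the same core: a cyclopentadiene ring with a trimethylsilyl group on its one saturated carbon and one further group on a neighbouring ring carbon. The ring has five carbons and two carbon-carbon double bonds. In each reactant the silicon, Si1, sits on C4, which also carries a hydrogen. Si1-C3 forms and Si1-C4 breaks, taking the silicon to the ring neighbour C3. In the ring, C4-C2 rises to a double bond and C5-C9 rises to a double bond. C3-C5 drops to a single bond and C9-C2 drops to a single bond.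

The one group that changes stands on C2: a furan ring joined through the carbon next to its oxygen in the 2-furyl member, and a three-carbon ring in the cyclopropyl member. C2 is bonded to C4, so this group sits next to the carbon that gives up the silicon. C2 itself makes and breaks no bond to silicon. Each product is an isomer of its reactant, with silicon and a hydrogen on C3 and the group still on C2. C4 now stands between those two carbons.

Which barrier is the lower is said only for gaps over 1.0 kcal/mol; electronic energy and the gas phase apply to every barrier here; the energies at both levels rest on the geometries optimised at B3LYP-D3(BJ)/def2-SVP; the two barriers have the same kind of zero: the reactant at its lowest located minimum.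

The 2-furyl member's barrier stands at 14.8 kcal/mol and the cyclopropyl member's at 15.9 kcal/mol at B3LYP/def2-SVP, a gap of 1.1 kcal/mol with the 2-furyl member as the lower.

At B3LYP-D3(BJ)/def2-SVP, the 2-furyl member has a barrier of 15.4 kcal/mol and the cyclopropyl member one of 15.8 kcal/mol: 0.4 kcal/mol apart, and so too close to call.

The change from B3LYP/def2-SVP to B3LYP-D3(BJ)/def2-SVP moves the 2-furyl member's barrier by +0.6 kcal/mol and the cyclopropyl member's by -0.1 kcal/mol: the gap (the cyclopropyl member's barrier less the 2-furyl member's) goes from +1.1 kcal/mol to +0.4 kcal/mol and so moves by 0.7 kcal/mol.

Across 132 counted pairs of 107 reactions in this class, barriers move by 0.8 kcal/mol in the median, gaps by 0.4 kcal/mol, each taken without its sign; in eight of ten pairs the gap moves by 0.6 kcal/mol at most; among the 102 pairs with a called gap at B3LYP/def2-SVP the order is the same at B3LYP-D3(BJ)/def2-SVP for 94, the other way round for none and too close to call for 8; this pair is one of those counted.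

As for a further pair of this class, the estimate of the gap at B3LYP-D3(BJ)/def2-SVP is the gap at B3LYP/def2-SVP, to within 0.6 kcal/mol in eight cases of ten; against a gap's 0.4 kcal/mol, a barrier's own median move is 0.8 kcal/mol: twice as much or more; these numbers are on the change of level alone, not on how true either level is.

This pair's own move of the gap, 0.7 kcal/mol, lies beyond the 0.6 kcal/mol that covers eight cases of ten; the pair's order, called at B3LYP/def2-SVP, comes too close to call at B3LYP-D3(BJ)/def2-SVP.

How often such an estimate holds was counted on some computed cases of the class; for further cases it may hold less often.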